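Begin with the drawing: `COC(=O)[C:4]1=[C:7](c2ccccc2)[CH2:3][S:9](=O)(=O)[CH2:5]1>>COC(=O)[C:4]([C:7](c1ccccc1)=[CH2:3])=[CH2:5].O=[S:9]=O`. What exactly sits where? The ring has five atoms: C4, C7, C3, S9 and C5. The ester group stands on C4 and the phenyl group on C7, the two carbons of the ring double bond. Neither group stands on C3 or C5, the two methylene carbons bonded to S9, and S9 carries two oxygens. What has to change? C3-S9 and C5-S9 break, C3-C7 and C4-C5 each rise to a double bond, and C7-C4 drops to a single bond.

The step drawn here, read from left to right, is a cheletropic loss of sulfur dioxide from a 3-sulfolene to a diene.

What can the structures alone say about the energy? The forecaster reasoned that two bonds to sulfur would break in one step and that the forming pi system would repay them only in part. The forecaster thought the ester and phenyl groups would lower the barrier only modestly, since both would already be conjugated with the ring double bond in the reactant. The forecaster reasoned that trading two carbon-sulfur single bonds for one extra carbon-carbon pi bond and free sulfur dioxide would be uphill in electronic energy.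

A barrier needs a definition before it needs a value. The level is ωB97M-V/def2-TZVP//B3LYP-D3(BJ)/def2-SVP in the gas phase and the energies are given in electronic energy, unless something else is named; a barrier is counted from the reactant at its lowest located minimum. The step then has to clear a 33.3 kcal/mol barrier in electronic energy above the reactant at its lowest located minimum at ωB97M-V/def2-TZVP//B3LYP-D3(BJ)/def2-SVP in the gas phase. The blind forecast of 33.0 kcal/mol for the barrier in electronic energy above the reactant at its lowest located minimum at ωB97M-V/def2-TZVP//B3LYP-D3(BJ)/def2-SVP in the gas phase was 0.3 kcal/mol too low, which counts as a hit.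

Is the bare electronic figure the one to quote? Zero-point energy comes next, with a 31.1 kcal/mol barrier in electronic energy with zero-point energy above the reactant at its lowest located minimum at ωB97M-V/def2-TZVP//B3LYP-D3(BJ)/def2-SVP in the gas phase. Enthalpy brings a 31.5 kcal/mol barrier in enthalpy above the reactant at its lowest located minimum at ωB97M-V/def2-TZVP//B3LYP-D3(BJ)/def2-SVP in the gas phase. The free energy of activation is the difference in Gibbs energy between the saddle point and the reactant, the quantity a rate expression takes in its exponent. The harmonic treatment gives a 30.3 kcal/mol barrier in free energy (harmonic, 1 atm) above the reactant at its lowest located minimum at ωB97M-V/def2-TZVP//B3LYP-D3(BJ)/def2-SVP in the gas phase. Handling the low modes after Grimme yields a 30.6 kcal/mol barrier in free energy (low modes after Grimme, 1 atm) above the reactant at its lowest located minimum at ωB97M-V/def2-TZVP//B3LYP-D3(BJ)/def2-SVP in the gas phase. Does the standard state matter? The harmonic treatment there shows a 30.3 kcal/mol barrier in free energy (harmonic, 1 M) above the reactant at its lowest located minimum at ωB97M-V/def2-TZVP//B3LYP-D3(BJ)/def2-SVP in the gas phase, and the Grimme treatment shows a 30.6 kcal/mol barrier in free energy (low modes after Grimme, 1 M) above the reactant at its lowest located minimum at ωB97M-V/def2-TZVP//B3LYP-D3(BJ)/def2-SVP in the gas phase.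

How much depends on the functional and the basis set? The same geometries can answer that. The barrier in electronic energy above the reactant at its lowest located minimum in the gas phase, always with the saddle point and the minima on both sides as optimised at B3LYP-D3(BJ)/def2-SVP, comes to 19.9 kcal/mol at B3LYP-D3(BJ)/def2-SVP, 27.8 kcal/mol at PBE0-D3(BJ)/def2-SVP, 33.2 kcal/mol at PBE0-D3(BJ)/def2-TZVP, 34.3 kcal/mol at ωB97X-D/def2-TZVP and 33.3 kcal/mol at ωB97M-V/def2-TZVP. Set beside the geometry's own level, in electronic energy in the gas phase, the change from B3LYP-D3(BJ)/def2-SVP to PBE0-D3(BJ)/def2-SVP//B3LYP-D3(BJ)/def2-SVP raises the barrier, counted from the reactant at its lowest located minimum, by 7.9 kcal/mol. In electronic energy in the gas phase, the change from B3LYP-D3(BJ)/def2-SVP to PBE0-D3(BJ)/def2-TZVP//B3LYP-D3(BJ)/def2-SVP raises the barrier, counted from the reactant at its lowest located minimum, by 13.3 kcal/mol. In electronic energy in the gas phase, the change from B3LYP-D3(BJ)/def2-SVP to ωB97X-D/def2-TZVP//B3LYP-D3(BJ)/def2-SVP raises the barrier, counted from the reactant at its lowest located minimum, by 14.4 kcal/mol.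

Where does the step lead? The path ends at a reaction energy of 12.2 kcal/mol in electronic energy between the minima at the two ends of the path at ωB97M-V/def2-TZVP//B3LYP-D3(BJ)/def2-SVP in the gas phase. The geometry's own level has a reaction energy of -0.9 kcal/mol in electronic energy between the minima at the two ends of the path at B3LYP-D3(BJ)/def2-SVP in the gas phase. The calculation also finds a reaction energy of 17.2 kcal/mol in electronic energy between the separate, relaxed molecules of the two sides at ωB97M-V/def2-TZVP//B3LYP-D3(BJ)/def2-SVP in the gas phase. The blind forecast of 10.0 kcal/mol for the reaction energy in electronic energy between the separate, relaxed molecules of the two sides at ωB97M-V/def2-TZVP//B3LYP-D3(BJ)/def2-SVP in the gas phase was 7.2 kcal/mol too low.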